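`CC(=O)c1cc[n:7]cc1.C[CH:4](C)[Br:5]`

The reacting nitrogen N7 sits in a six-membered ring, and an acetyl group stands on the ring carbon opposite it. The reacting carbon C4 carries two methyl groups, one hydrogen and the bromine Br5. The reaction as drawn is `CC(=O)c1cc[n:7]cc1.C[CH:4](C)[Br:5]>>CC(=O)c1cc[n+:7]([CH:4](C)C)cc1.[Br-:5]`. The new bond N7-C4 forms and C4-Br5 breaks, so N7 ends with a formal positive charge and Br5 leaves as bromide.

The step drawn here, read from left to right, is a Menshutkin-type alkylation of an azine at nitrogen by an alkyl halide.

From these structures the forecaster reasoned that N7 would attack C4 from the side opposite Br5. The acetyl group should draw electron density from the ring and from the lone pair on N7, and that should make N7 a weaker nucleophile. The two methyl groups on C4 would make the attack from that side harder, and they too should raise the barrier. The forecaster reasoned that a weakened nucleophile at a secondary carbon would leave C4-Br5 stretched and N7-C4 still long at the transition state. The breaking of C4-Br5 should therefore run ahead of the formation of N7-C4. The forecaster judged that a moderately exothermic step with a deactivated nucleophile would place the transition state roughly midway between the two ends. Bond breaking and bond making should occur in one motion through a single saddle, with no intermediate.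

The discussion now turns to the calculation, and its conventions come first: unless something else is named, an energy here is an electronic energy at B3LYP-D3(BJ)/ma-def2-SVP (with p functions on hydrogen) in a conductor-like polarizable continuum model of acetonitrile, and a barrier is counted from the complex of the two partners; the geometries were optimised in that medium too. The bond orders are of Wiberg's kind, in the IAO basis.

Consider the distance N7-C4 and the distance C4-Br5 on the climb: at 24% of the stretch of the path in which the bonds change the electronic energy at B3LYP-D3(BJ)/ma-def2-SVP (with p functions on hydrogen) in a conductor-like polarizable continuum model of acetonitrile is 13.9 kcal/mol above the complex of the two partners, with N7-C4 at 2.61 Å (bond order 0.07), C4-Br5 at 2.42 Å (0.64).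

Where does the transition state lie? The transition state comes at 45% of the stretch of the path in which the bonds change. The blind forecast that the transition state would be central holds: judged by how far the bond changes have come at the transition state, 43% on average (under 40% early, over 60% late), the transition state is central; the per cent of the stretch says where it lies on the way, which is another measure.

How high is this saddle? The calculation returns a barrier in electronic energy above the complex of the two partners at ωB97M-V/def2-TZVP//B3LYP-D3(BJ)/ma-def2-SVP (with p functions on hydrogen) in a conductor-like polarizable continuum model of acetonitrile that comes to 22.5 kcal/mol. Beside it stands a barrier in electronic energy above the complex of the two partners at B3LYP-D3(BJ)/ma-def2-SVP (with p functions on hydrogen) in a conductor-like polarizable continuum model of acetonitrile that comes to 17.3 kcal/mol. The blind forecast of 24.0 kcal/mol for the barrier in electronic energy above the complex of the two partners at B3LYP-D3(BJ)/ma-def2-SVP (with p functions on hydrogen) in a conductor-like polarizable continuum model of acetonitrile came out 6.7 kcal/mol too high.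

Do the two bonds change together or one after the other? C4-Br5 reaches half of its change at 38% of the stretch of the path in which the bonds change, while N7-C4 reaches half of its change at 65% of that stretch. The blind forecast that C4-Br5 would change before N7-C4 along the path holds: along the path N7-C4 lags behind C4-Br5.

As for the shape of the path, the forecast that the path would run in one stage holds: the path runs in one stage.

N7-C4 and C4-Br5 are worth reading once more on the descent: at 96% of the stretch of the path in which the bonds change the electronic energy at B3LYP-D3(BJ)/ma-def2-SVP (with p functions on hydrogen) in a conductor-like polarizable continuum model of acetonitrile is 3.0 kcal/mol below the complex of the two partners, with N7-C4 at 1.72 Å (bond order 0.79), C4-Br5 at 3.22 Å (0.02). The point at 96% of that stretch is not the path's end: its energy stands 17.4 kcal/mol above the minimum at the product end of the path. The step has a -20.4 kcal/mol reaction energy in electronic energy between the minima at the two ends of the path at B3LYP-D3(BJ)/ma-def2-SVP (with p functions on hydrogen) in a conductor-like polarizable continuum model of acetonitrile.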